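`C/[N:3]=[N:9]/[N:7]=[C:1](\C)O`

Both members are open chains that run from C1 through N7 and N9 to N3, and N3 carries a methyl group. The methyl member is `C/[N:3]=[N:9]/[N:7]=[C:1](\C)O`, the amino member `C/[N:3]=[N:9]/[N:7]=[C:1](\N)O`. In each, C1 bears a hydroxyl group and one further group. That further group is the one thing that varies: a methyl group in one case, an amino group in the other. It sits directly on C1, an atom that takes on a new bond.

What must happen can be read from the drawn reaction, `C/[N:3]=[N:9]/[N:7]=[C:1](\C)O>>C[N:3]1[N:9]=[N:7][C:1]1(C)O`. The bond C1-N3 forms and closes a ring. C1-N7 drops to a single bond, N9-N7 rises to a double bond, and N9-N3 drops to a single bond. At the transition state the reacting atoms form a ring of four atoms.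

What would the change on C1 do? The forecaster reasoned that the lone pair of the amino group conjugates with the double bond at C1 in the open chain. It reasoned that this stabilises the reactant, and that the stabilisation would go as C1 turns tetrahedral. The forecaster thought that the amino group would also leave C1 a poorer target for the electron density arriving from N3. The methyl group was expected to do neither of these things. The forecaster therefore expected the methyl member to have the lower barrier.

A word on the energies comes before any of them: unless something else is named, an energy here is an electronic energy at ωB97M-V/def2-TZVP on geometries from B3LYP-D3(BJ)/def2-SVP in the gas phase, and a barrier is counted from the minimum at the reactant end of the path. On which member lies below: the blind forecast that the methyl member would have the lower barrier holds: the barrier in electronic energy above the minimum at the reactant end of the path at ωB97M-V/def2-TZVP//B3LYP-D3(BJ)/def2-SVP in the gas phase for the amino member, 30.5 kcal/mol, is higher than that for the methyl member, 27.8 kcal/mol. The blind forecast of 3.0 kcal/mol for the gap by which the methyl member would lie below the other, both barriers taken in electronic energy above the minimum at the reactant end of the path at ωB97M-V/def2-TZVP//B3LYP-D3(BJ)/def2-SVP in the gas phase, came out 0.3 kcal/mol too large, which counts as a hit. Put as a single difference, the barrier in electronic energy above the minimum at the reactant end of the path at ωB97M-V/def2-TZVP//B3LYP-D3(BJ)/def2-SVP in the gas phase of the amino member lies 2.7 kcal/mol above that of the methyl member.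

Where does each step end? In the calculation, the reaction energy in electronic energy between the minima at the two ends of the path at ωB97M-V/def2-TZVP//B3LYP-D3(BJ)/def2-SVP in the gas phase for the amino member, 20.4 kcal/mol, is higher than that for the methyl member, 11.7 kcal/mol.

Where along the path does the saddle point lie? Here the transition state is central in both members.

What charge sits on the two atoms that join? For these quantities, the bond orders are of Wiberg's kind, in the IAO basis and the charges are IAO charges, at B3LYP-D3(BJ)/def2-SVP. At the carbon that bears the varied group, the charge on C1 at the transition state of the methyl member, 0.42 e, is more negative than that at the transition state of the amino member, 0.49 e. At its partner in the new bond, the charge on N3 at the transition state of the methyl member, -0.22 e, is more positive than that at the transition state of the amino member, -0.25 e.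

What do the barriers look like at the level of the geometries themselves? The optimised structures yield a barrier for the methyl member of 28.0 kcal/mol in electronic energy above the minimum at the reactant end of the path at B3LYP-D3(BJ)/def2-SVP in the gas phase. The other member shows a barrier for the amino member of 33.5 kcal/mol in electronic energy above the minimum at the reactant end of the path at B3LYP-D3(BJ)/def2-SVP in the gas phase.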